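Question: for the step `[CH:2]#[N+:9][NH-:5].CC(C)(C)[CH:1]=[C:8](C)C>>CC(C)(C)[C@H:1]1[NH:5][N:9]=[CH:2][C:8]1(C)C`, how high is the barrier, and how far does that number differ from one level of theory to the next?

Two bonds have to be made: C2-C8 and N5-C1. C8-C1 drops to a single bond. C2-N9 is drawn triple on the left and double on the right, and no atom pair comes apart outright. The step drawn here, read from left to right, is a 1,3-dipolar cycloaddition of a nitrile imine to an alkene. The carbon C2 carries one hydrogen, N9 bears the positive formal charge, and N5 bears the negative one along with its hydrogen. On the alkene, C1 carries a hydrogen and a tert-butyl group, and C8 carries two methyl groups. C2 joins C8 and N5 joins C1, so the drawn product holds a five-membered ring of C1, N5, N9, C2 and C8, with both formal charges gone. At the saddle point the reacting atoms form a ring of five atoms.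

That saddle point and the minima on both sides were optimised at B3LYP-D3(BJ)/def2-SVP, and every other level is a single point on those geometries. Four single-point levels stand beside it. What does going to each of them do to the barrier? How high is the barrier at each level, and what is the reaction energy? Energies are given in electronic energy at B3LYP-D3(BJ)/def2-SVP in the gas phase and a barrier is counted from the separated molecules, unless something else is named.

Take the shifts one level at a time. The first single point keeps the basis set of the geometry's level and changes the density functional. In electronic energy in the gas phase, the change from B3LYP-D3(BJ)/def2-SVP to PBE0-D3(BJ)/def2-SVP//B3LYP-D3(BJ)/def2-SVP moves the barrier, counted from the separated molecules, by 0.1 kcal/mol: the two values count as about the same. The second keeps that density functional and changes the basis set. In electronic energy in the gas phase, the change from B3LYP-D3(BJ)/def2-SVP to PBE0-D3(BJ)/def2-TZVP//B3LYP-D3(BJ)/def2-SVP raises the barrier, counted from the separated molecules, by 2.1 kcal/mol. The third brings another density functional on the basis set of the geometry's level. In electronic energy in the gas phase, the change from B3LYP-D3(BJ)/def2-SVP to ωB97X-D/def2-SVP//B3LYP-D3(BJ)/def2-SVP raises the barrier, counted from the separated molecules, by 3.1 kcal/mol. The fourth differs from the geometry's level in density functional and basis set alike. In electronic energy in the gas phase, the change from B3LYP-D3(BJ)/def2-SVP to M06-2X/def2-TZVP//B3LYP-D3(BJ)/def2-SVP raises the barrier, counted from the separated molecules, by 5.2 kcal/mol.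

With the shifts told, the barriers themselves come in the same order of levels, starting from the geometry's own. That level has a 6.8 kcal/mol barrier at B3LYP-D3(BJ)/def2-SVP in the gas phase, in electronic energy, above the separated molecules. The first single point gives a 6.7 kcal/mol barrier at PBE0-D3(BJ)/def2-SVP//B3LYP-D3(BJ)/def2-SVP in the gas phase, in electronic energy, above the separated molecules. The second comes to an 8.9 kcal/mol barrier at PBE0-D3(BJ)/def2-TZVP//B3LYP-D3(BJ)/def2-SVP in the gas phase, in electronic energy, above the separated molecules. The third stands at a 9.9 kcal/mol barrier at ωB97X-D/def2-SVP//B3LYP-D3(BJ)/def2-SVP in the gas phase, in electronic energy, above the separated molecules. The fourth has a 12.0 kcal/mol barrier at M06-2X/def2-TZVP//B3LYP-D3(BJ)/def2-SVP in the gas phase, in electronic energy, above the separated molecules.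

Now the reaction energies, again level by level. The geometry's own level returns a -61.7 kcal/mol reaction energy at B3LYP-D3(BJ)/def2-SVP in the gas phase, in electronic energy, between the separate, relaxed molecules of the two sides. The first single point gives a -70.6 kcal/mol reaction energy at PBE0-D3(BJ)/def2-SVP//B3LYP-D3(BJ)/def2-SVP in the gas phase, in electronic energy, between the separate, relaxed molecules of the two sides. The second comes to a -65.6 kcal/mol reaction energy at PBE0-D3(BJ)/def2-TZVP//B3LYP-D3(BJ)/def2-SVP in the gas phase, in electronic energy, between the separate, relaxed molecules of the two sides. The third stands at a -71.2 kcal/mol reaction energy at ωB97X-D/def2-SVP//B3LYP-D3(BJ)/def2-SVP in the gas phase, in electronic energy, between the separate, relaxed molecules of the two sides. The fourth has a -64.5 kcal/mol reaction energy at M06-2X/def2-TZVP//B3LYP-D3(BJ)/def2-SVP in the gas phase, in electronic energy, between the separate, relaxed molecules of the two sides.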